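The bonds to be made and broken in `C[C:8](C)=[CH:6][CH2:5][O:2][S@:9](=O)c1ccc(Br)cc1>>C[C:8](C)([CH:6]=[CH2:5])[S:9](=O)(c1ccc(Br)cc1)=[O:2]` are C8-S9, which forms, and C5-O2, which breaks. Reading the two structures side by side, the bromophenyl group and the second oxygen stay attached to S9 across the arrow, and O2 stays on S9 as well. In the reactant, C8 carries two methyl groups and a double bond to C6, whereas the product has C8 bonded to both methyl groups, to S9 and to C6. Along the same chain, C8-C6 drops to a single bond, C6-C5 rises to a double bond and O2-S9 rises to a double bond. The step drawn here, read from left to right, is a [2,3] rearrangement of an allyl sulfinate to an allyl sulfone.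

In this case the saddle point and the minima on both sides were optimised at B3LYP-D3(BJ)/def2-SVP, and each further level discussed here is a single point on those structures. At the saddle point, the reacting atoms C8, C6, C5, O2 and S9 form a ring of five atoms. Three questions remain open. How high does the saddle point lie above the reactant? On which side of the reactant does the product lie? How far do these numbers differ from level to level?

The level is B3LYP-D3(BJ)/def2-SVP in the gas phase, the energies are given in electronic energy and a barrier is counted from the reactant at its lowest located minimum, unless something else is named. For the geometry's own level, the calculation arrives at a barrier of 30.8 kcal/mol at B3LYP-D3(BJ)/def2-SVP in the gas phase, in electronic energy, above the reactant at its lowest located minimum. The step as drawn comes with a reaction energy of 1.6 kcal/mol at B3LYP-D3(BJ)/def2-SVP in the gas phase, in electronic energy, between the reactant and the product, each at its lowest located minimum.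

The first single point retains the functional and exchanges the basis set, which leads to B3LYP-D3(BJ)/6-31G(d). On the same structures, this single point yields a barrier of 29.8 kcal/mol at B3LYP-D3(BJ)/6-31G(d)//B3LYP-D3(BJ)/def2-SVP in the gas phase, in electronic energy, above the reactant at its lowest located minimum. For the two ends of the step, the result is a reaction energy of -1.4 kcal/mol at B3LYP-D3(BJ)/6-31G(d)//B3LYP-D3(BJ)/def2-SVP in the gas phase, in electronic energy, between the reactant and the product, each at its lowest located minimum. In electronic energy in the gas phase, the change from B3LYP-D3(BJ)/def2-SVP to B3LYP-D3(BJ)/6-31G(d)//B3LYP-D3(BJ)/def2-SVP moves the barrier, counted from the reactant at its lowest located minimum, by 1.0 kcal/mol: the two values count as about the same.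

The next single point retains that basis set and exchanges the functional, which leads to M06-2X/6-31G(d). Here the saddle point stands at a barrier of 39.3 kcal/mol at M06-2X/6-31G(d)//B3LYP-D3(BJ)/def2-SVP in the gas phase, in electronic energy, above the reactant at its lowest located minimum. The two ends are separated by a reaction energy of -0.9 kcal/mol at M06-2X/6-31G(d)//B3LYP-D3(BJ)/def2-SVP in the gas phase, in electronic energy, between the reactant and the product, each at its lowest located minimum. In electronic energy in the gas phase, the change from B3LYP-D3(BJ)/def2-SVP to M06-2X/6-31G(d)//B3LYP-D3(BJ)/def2-SVP raises the barrier, counted from the reactant at its lowest located minimum, by 8.5 kcal/mol.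

The remaining single point returns to the basis set of the geometry's own level under another functional, at ωB97X-D/def2-SVP. The saddle point now comes out with a barrier of 37.5 kcal/mol at ωB97X-D/def2-SVP//B3LYP-D3(BJ)/def2-SVP in the gas phase, in electronic energy, above the reactant at its lowest located minimum. The two ends are separated by a reaction energy of -0.5 kcal/mol at ωB97X-D/def2-SVP//B3LYP-D3(BJ)/def2-SVP in the gas phase, in electronic energy, between the reactant and the product, each at its lowest located minimum. In electronic energy in the gas phase, the change from B3LYP-D3(BJ)/def2-SVP to ωB97X-D/def2-SVP//B3LYP-D3(BJ)/def2-SVP raises the barrier, counted from the reactant at its lowest located minimum, by 6.7 kcal/mol. Outside that comparison, ωB97M-V/def2-TZVP, which benchmarks usually find more accurate, gives this step a barrier of 32.9 kcal/mol and a reaction energy of -11.5 kcal/mol on the same geometries.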